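Two bonds have to be made in `CC(=O)[C:8]#[N+:7][S-:4].C/[N:2]=[CH:6]/CC(F)F>>CC(=O)[C:8]1=[N:7][S:4][N:2](C)[C@H:6]1CC(F)F`: C8-C6 and S4-N2. The drawing shows no bond that breaks outright. C6-N2 drops to a single bond, and C8-N7, drawn triple on the left, is drawn double in the product. The step drawn here, read from left to right, is a 1,3-dipolar cycloaddition of a nitrile sulfide to an imine. This way round is computed here as a rival to the other one; whether partners of these two kinds take it in an experiment is not said here. Partner A is `CC(=O)[C:8]#[N+:7][S-:4]`, which bears S4, N7 and C8, and partner B is `C/[N:2]=[CH:6]/CC(F)F`, which bears N2 and C6.

The structures show what surrounds the reacting atoms. C8 carries an acetyl group and is triply bonded to N7, which bears a formal positive charge; S4, at the end of that chain, bears a formal negative charge. In partner B, N2 carries a methyl group, and C6 carries a hydrogen and a difluoroethyl group. Each partner offers two atoms to the new connections: C8 of partner A meets C6 of partner B, and S4 of partner A meets N2 of partner B. The drawn product holds a five-membered ring.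

Several questions are open. Does an intermediate with one new bond stand between the two ends of this step? How long are the new bonds at the transition state? Which partner gives electrons to the other? How high is the barrier?

Take the path first. Along the path the bonds change in one stage. The transition state has a single imaginary frequency of 394i cm-1. What moves in that mode? C8-C6 makes up 85% of the stretching of the two forming bonds in the imaginary mode, and S4-N2 makes up 15% of the stretching of the two forming bonds in the imaginary mode. The optimised geometry has 2.07 Å for C8-C6 and 2.67 Å for S4-N2 at the transition state. For comparison, the path closes with C8-C6 at 1.53 Å at the product end of the path and S4-N2 at 1.76 Å.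

The charges are IAO charges and the bond orders are of Wiberg's kind, in the IAO basis, at B3LYP-D3(BJ)/def2-SVP. How far has each new bond come by this point? The bond order of C8-C6 at the transition state, 0.37, is larger than that of S4-N2, 0.26. Expressed as progress, C8-C6 has made 38% of its change in bond order at the transition state, and S4-N2 has made 27% of its change in bond order. The bonds already present in the partners carry a bond order of 2.02 for C8-N7 and a bond order of 1.59 for C6-N2. The two forming bonds have made 33% of their change in bond order on average, and the transition state is early.

Which partner gives electrons? The frontier orbitals offer two pairings. The gap from the HOMO of partner A to the LUMO of partner B at B3LYP-D3(BJ)/def2-SVP, 6.1 eV, is larger than the gap from the HOMO of partner B to the LUMO of partner A at B3LYP-D3(BJ)/def2-SVP, 4.4 eV. The two partners hold a net charge of 0.02 e on partner A at the transition state and a net charge of -0.02 e on partner B at the transition state.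

That leaves the height of the climb. Barriers are counted from the complex of the two partners; unless something else is named they are given in electronic energy, in the gas phase, at ωB97M-V/def2-TZVP//B3LYP-D3(BJ)/def2-SVP. In the calculation, the barrier in electronic energy above the complex of the two partners in the gas phase, always with the saddle point and the minima on both sides as optimised at B3LYP-D3(BJ)/def2-SVP, comes to 15.2 kcal/mol at B3LYP-D3(BJ)/def2-SVP, 19.5 kcal/mol at B3LYP/6-31G(d), 18.0 kcal/mol at M06-2X/6-311+G(d,p), 15.1 kcal/mol at PBE0-D3(BJ)/def2-TZVP and 18.6 kcal/mol at ωB97M-V/def2-TZVP. The computed step closes with a -37.7 kcal/mol reaction energy in electronic energy between the minima at the two ends of the path at ωB97M-V/def2-TZVP//B3LYP-D3(BJ)/def2-SVP in the gas phase.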